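`CC[N+:8]([B-:6](Cl)(Cl)[CH2:1][CH:7]=[CH2:2])=[CH2:9]>>CC[N:8]([B:6](Cl)Cl)[CH2:9][CH2:2][CH:7]=[CH2:1]`

`CC(C)(C)[N+:8]([B-:6](Cl)(Cl)[CH2:1][CH:7]=[CH2:2])=[CH2:9]>>CC(C)(C)[N:8]([B:6](Cl)Cl)[CH2:9][CH2:2][CH:7]=[CH2:1]`

The two reactions drawn here belong to one class: read from left to right, each is a transfer of the allyl group from boron to the imine carbon within the adduct of an allylborane with an imine, over a ring of six, giving an aminoborane.

Same in the ethyl member and the tert-butyl member: everything around the reacting atoms except the group on N8. Each reactant has B6 carrying two chlorines and an allyl group, attached through C1, with the chain running C1, C7, C2 and C7 doubly bonded to C2. B6 is also bonded to N8, and N8 is doubly bonded to the methylene carbon C9. Formal charges: minus on B6, plus on N8. The reacting atoms B6, C1, C7, C2, C9 and N8 make up a ring of six, chair-shaped at the transition state. In the same step, C2-C9 forms and C1-B6 breaks. C2-C7 drops to a single bond, C7-C1 rises to a double bond, and N8-C9 drops to a single bond.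

The one change is the group on N8: ethyl in the ethyl member, tert-butyl in the tert-butyl member. It sits directly on a ring atom, and N8 is bonded to both C9, where the new bond forms, and B6, where the old one breaks. Each product is an aminoborane with no formal charges: N8 carries its group, B6 with two chlorines, and the four-carbon chain C9, C2, C7, C1, which ends in a double bond.

The zero of both barriers is the reactant at its lowest located minimum; no structure is optimised anew for either level: the geometries are those of B3LYP-D3(BJ)/def2-SVP; which barrier is the lower is said only for gaps over 1.0 kcal/mol; all barriers here are electronic energies in the gas phase.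

The ethyl member comes to a barrier of 6.6 kcal/mol at B3LYP-D3(BJ)/def2-SVP, the tert-butyl member to one of 7.9 kcal/mol: the two lie 1.3 kcal/mol apart, and the ethyl member has the lower barrier.

The barriers at ωB97M-V/def2-TZVP are 9.3 kcal/mol for the ethyl member and 10.5 kcal/mol for the tert-butyl member; between the two lies a gap of 1.2 kcal/mol, the ethyl member being the lower.

With the change of level the ethyl member's barrier moves by +2.7 kcal/mol and the tert-butyl member's by +2.6 kcal/mol; the gap between the two, counted as the tert-butyl member's barrier less the ethyl member's, changes from +1.3 kcal/mol to +1.2 kcal/mol, by 0.1 kcal/mol.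

For the 213 pairs counted in this class, which 158 reactions make up, barriers move by 3.8 kcal/mol in the median, gaps by 0.5 kcal/mol, each taken without its sign; in eight of ten pairs the gap moves by 0.9 kcal/mol at most; where the gap is called at B3LYP-D3(BJ)/def2-SVP, in 136 pairs, the order holds at ωB97M-V/def2-TZVP in 130, turns in none and is too close to call in 6; the class's count takes in this pair too.

Turning to a further pair of the class, take the gap at B3LYP-D3(BJ)/def2-SVP as the estimate of the gap at ωB97M-V/def2-TZVP, usually to within 0.9 kcal/mol; a barrier by itself moves by 3.8 kcal/mol in the median, at least twice as far as a gap (0.5 kcal/mol); how true either level is lies outside these numbers.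

This pair's own move of the gap, 0.1 kcal/mol, lies within the 0.9 kcal/mol that covers eight cases of ten; the pair's order holds: the ethyl member has the lower barrier at B3LYP-D3(BJ)/def2-SVP and at ωB97M-V/def2-TZVP.

How often such an estimate holds was counted on some computed cases of the class; for further cases it may hold less often.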